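The ring of atoms in which the bonds change has six members at the transition state, exo in shape, and it belongs to the step `C[C:5]([CH:6]=[CH2:3])=[CH2:1].Clc1ccccc1[CH:2]=[O:4]>>C[C:5]1=[CH:6][CH2:3][C@@H:2](c2ccccc2Cl)[O:4][CH2:1]1`. The step drawn here, read from left to right, is a hetero-Diels-Alder reaction of a diene with a heterodienophile. In `[CH2:3]=[CH:6][C:5](=[CH2:1])C` the four carbons C1, C5, C6 and C3 run as a chain with two double bonds, and C5 bears the methyl group. In `[O:4]=[CH:2]c1ccccc1Cl` the carbonyl carbon C2 carries the chlorophenyl ring and is double-bonded to O4. The two chain ends, C3 and C1, meet the two carbonyl atoms: C3-C2 forms and C1-O4 forms. Inside the new ring C6-C5 rises to a double bond, while C3-C6 and C5-C1 drop to single bonds, and C2-O4 drops to a single bond.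

How high is the climb to this saddle point? From which point on the path is it counted, and what becomes of the number when the level changes on the same structures? Here the level is ωB97M-V/def2-TZVP//B3LYP-D3(BJ)/def2-SVP in the gas phase, energies are told in electronic energy and a barrier is measured from the separated molecules, save where something else is named. The calculation assigns this step a barrier of 26.5 kcal/mol at ωB97M-V/def2-TZVP//B3LYP-D3(BJ)/def2-SVP in the gas phase, in electronic energy, above the separated molecules.

The minimum at the reactant end of the path is a starting point of its own: the complex that the two partners form. The same saddle point carries a barrier of 29.2 kcal/mol at ωB97M-V/def2-TZVP//B3LYP-D3(BJ)/def2-SVP in the gas phase, in electronic energy, above the complex of the two partners. How far apart do the two zeros lie at the level of the geometries? Counted from the complex of the two partners the barrier in electronic energy at B3LYP-D3(BJ)/def2-SVP in the gas phase is 4.6 kcal/mol higher than counted from the separated molecules. One caution: in a basis of this size each partner borrows the other's basis functions once the two are close, which lowers the complex and the transition state by a few kcal/mol against the separated molecules (basis-set superposition).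

Now the level of theory: what does each one give on unchanged geometries? Level after level on the same structures (the saddle point and the minima on both sides, from B3LYP-D3(BJ)/def2-SVP), the barrier in electronic energy above the separated molecules in the gas phase reads 20.5 kcal/mol at B3LYP-D3(BJ)/def2-SVP, 24.1 kcal/mol at B3LYP-D3(BJ)/def2-TZVP, 26.7 kcal/mol at ωB97X-D/6-311+G(d,p) and 26.5 kcal/mol at ωB97M-V/def2-TZVP. Each reading can also be held against the level of the geometries themselves. With B3LYP-D3(BJ)/def2-SVP as the reference, B3LYP-D3(BJ)/def2-TZVP//B3LYP-D3(BJ)/def2-SVP gives a barrier, counted from the separated molecules, that is 3.6 kcal/mol higher, in electronic energy in the gas phase. In the same way, with B3LYP-D3(BJ)/def2-SVP as the reference, ωB97X-D/6-311+G(d,p)//B3LYP-D3(BJ)/def2-SVP gives a barrier, counted from the separated molecules, that is 6.2 kcal/mol higher, in electronic energy in the gas phase.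

Where does the step lead? The step has a -24.4 kcal/mol reaction energy at ωB97M-V/def2-TZVP//B3LYP-D3(BJ)/def2-SVP in the gas phase, in electronic energy, between the minima at the two ends of the path. It also has a -21.1 kcal/mol reaction energy at B3LYP-D3(BJ)/def2-SVP in the gas phase, in electronic energy, between the minima at the two ends of the path.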